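`O=c1o[cH:2][c:3](C(F)(F)F)[cH:1][cH:7]1.CO[C:8]#[C:6]C`

Question: which bonds does this step make and change, and what margin does its class call for on a further step? The trifluoromethyl group stands on C3, the methoxy group on C8 and the methyl group on C6 in `O=c1o[cH:2][c:3](C(F)(F)F)[cH:1][cH:7]1.CO[C:8]#[C:6]C>>CO[C:8]1=[C:6](C)[C@@H:7]2C(=O)O[C@H:2]1[C:3](C(F)(F)F)=[CH:1]2`. As drawn, from left to right, this step is a Diels-Alder reaction of a 2-pyrone with an alkyne. The pyrone is a six-membered ring of five carbons and one oxygen, a cyclic ester with its carbonyl carbon bonded to the ring oxygen and to C7. From the ring oxygen the ring runs through C2, C3, C1 and C7, with double bonds drawn at C3-C2 and C7-C1. C2 carries a hydrogen and is bonded to the ring oxygen, and its neighbour is C3. C7 carries a hydrogen and is bonded to the carbonyl carbon. The alkyne has its triple bond between C6 and C8. The product is a bicyclic lactone with C2 and C7 as bridgehead atoms, each a drawn stereocentre with one hydrogen. Three two-atom bridges join them: C3 and C1; C8 and C6; the ring oxygen and the carbonyl carbon. Two bonds form, C7-C6 and C2-C8, and each is a new single bond. The methyl-bearing carbon is thereby bonded to the carbon beside the carbonyl group, and the methoxy-bearing carbon to the carbon beside the ring oxygen. No bond is gone from the product side. C7-C1 drops to a single bond, and C3-C2 drops to a single bond. C1-C3 rises to a double bond. C6-C8, triple in the alkyne, is a double bond in the product. Both levels are run on one set of geometries, from B3LYP-D3(BJ)/def2-SVP; each reaction energy is taken between the separate, relaxed molecules of the two sides; the energies are electronic, in the gas phase. From M06-2X/def2-TZVP to ωB97M-V/def2-TZVP this step's reaction energy goes from -40.2 kcal/mol to -46.5 kcal/mol: a shift of -6.3 kcal/mol. In this class, with 389 steps counted, shifts run from -5.9 kcal/mol to -4.3 kcal/mol in eight cases of ten, with a median of -4.9 kcal/mol; this step is among those counted and lies under that span. For a further step of this class, the reaction energy at ωB97M-V/def2-TZVP is estimated as the one at M06-2X/def2-TZVP less 4.9 kcal/mol, usually to within 1.0 kcal/mol, that span's farthest reach from its median; the margin tells how well the one level can stand in for the other in this class, not how accurate either is. For this step the rule yields -40.2 kcal/mol less 4.9 kcal/mol, that is -45.1 kcal/mol; at ωB97M-V/def2-TZVP the calculation gives -46.5 kcal/mol, a gap of 1.4 kcal/mol, outside the margin.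

How often such an estimate holds was counted on some computed cases of the class; for further cases it may hold less often.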